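What could the forecaster see? The two drawn structures, the list of bonds that change, and the question. No energy, no length, no bond order. I start from the same place.

The reactant is `CC(C)C[C@H:5]1[CH:8]=[CH:4][CH:6]=[CH:7]1`. A five-membered ring, two double bonds, and one saturated corner. That corner is C5. It carries the isobutyl group and H5. Its ring neighbours are C8 and C7.

The product is `CC(C)C[C:5]1=[CH:8][CH:4]=[CH:6][CH2:7]1`. Now C7 is the saturated corner and holds the former H5. So H5-C5 breaks and H5-C7 forms. C5-C8 rises to a double bond. C4-C6 rises to a double bond. C8-C4 drops to a single bond. C6-C7 drops to a single bond. The isobutyl group stays on C5, which now belongs to the diene.

Now the forecast. The forecaster pictured a hydrogen shift in a single concerted event, with no intermediate. It reasoned that the hydrogen would travel only between two ring carbons already joined to each other, so the transition state should be compact. The forecaster thought the alkyl group would do nothing electronically on the saturated carbon but should stabilise the diene somewhat in the product. It reasoned that the group would leave the intrinsic barrier of the unsubstituted ring almost untouched. The barrier was therefore expected to be an ordinary one for such a shift in this ring. The forecaster pictured the hydrogen shared about equally between C5 and C7, with both bonds expected to be stretched. The slight gain in the product should, to the forecaster, leave the breaking bond a touch shorter than the forming one. The transition state was guessed to be central.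

I turn to the calculation, geometry to begin with. H5 starts out bound to C5, with H5-C5 measuring 1.11 Å at the reactant end of the path. At the saddle point I find H5-C5 measuring 1.32 Å at the transition state. On this breaking bond: the forecast of 1.40 Å for H5-C5 was 0.08 Å too long, which counts as a hit. Next, the partner bond. The optimised structure has H5-C7 measuring 1.32 Å. The forecast of 1.46 Å for H5-C7 was 0.14 Å too long, which counts as a hit.

How far have the two bonds come? I need a convention: charges are IAO charges and bond orders are Wiberg bond orders in the IAO basis, at B3LYP-D3(BJ)/def2-SVP. The saddle point shows an H5-C5 bond order of 0.43 at the transition state and an H5-C7 bond order of 0.44. In terms of progress, on average the two forming and breaking bonds stand at 49% of their change in bond order. As for where the saddle point lies, the blind forecast that the transition state would be central holds: the saddle point is central.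

Now the energies. The convention, once: what follows is electronic energy at ωB97X-D/def2-TZVP on geometries from B3LYP-D3(BJ)/def2-SVP in the gas phase wherever nothing else is named, with each barrier counted from the minimum at the reactant end of the path. From end to end I get a reaction energy in electronic energy between the minima at the two ends of the path at ωB97X-D/def2-TZVP//B3LYP-D3(BJ)/def2-SVP in the gas phase that comes to -3.7 kcal/mol. How high is the climb? The calculation finds a barrier of 22.9 kcal/mol in electronic energy above the minimum at the reactant end of the path at ωB97X-D/def2-TZVP//B3LYP-D3(BJ)/def2-SVP in the gas phase. Set against that number, the blind forecast of 27.0 kcal/mol for the barrier in electronic energy above the minimum at the reactant end of the path at ωB97X-D/def2-TZVP//B3LYP-D3(BJ)/def2-SVP in the gas phase was 4.1 kcal/mol too high.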